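`C[Si:2](C)(c1ccncc1)[CH2:6][C:8]#[N:3]`

Silicon Si2 carries two methyl groups, a pyridyl ring and the methylene carbon C6. Next to C6 stands the nitrile carbon C8, joined by a triple bond to the terminal nitrogen N3. The reaction as drawn is `C[Si:2](C)(c1ccncc1)[CH2:6][C:8]#[N:3]>>C[Si:2](C)(c1ccncc1)[N:3]=[C:8]=[CH2:6]`.

The step drawn here, read from left to right, is a 1,3 shift of silicon from carbon to nitrogen in alpha-silyl nitriles.

Si2-C6 breaks and Si2-N3 forms, while C6-C8 rises to a double bond and C8-N3 drops to a double bond. The two methyl groups and the pyridyl ring stay on Si2 on both sides of the arrow.

How hard should this be? The forecaster reasoned that the linear nitrile would have to bend before silicon could reach nitrogen. It expected the silicon-carbon bond to be lost before the silicon-nitrogen bond was well formed. Both costs should set the height of the barrier. The forecaster argued that silicon would bind nitrogen more strongly than carbon, so the bond exchange should pay. It expected the nitrile to give a ketenimine less stable than itself. These effects should nearly cancel and should leave the step close to thermoneutral, slightly downhill.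

The setting, unless another is named: electronic energy, ωB97M-V/def2-TZVP//B3LYP-D3(BJ)/def2-SVP, the gas phase, with a barrier measured from the reactant at its lowest located minimum.

The climb to the saddle point comes out as a 52.5 kcal/mol barrier in electronic energy above the reactant at its lowest located minimum at ωB97M-V/def2-TZVP//B3LYP-D3(BJ)/def2-SVP in the gas phase. The blind forecast of 33.0 kcal/mol for the barrier in electronic energy above the reactant at its lowest located minimum at ωB97M-V/def2-TZVP//B3LYP-D3(BJ)/def2-SVP in the gas phase proved 19.5 kcal/mol too low.

What happens to this number as the kind of energy changes? With zero-point energy included, the calculation has a 51.1 kcal/mol barrier in electronic energy with zero-point energy above the reactant at its lowest located minimum at ωB97M-V/def2-TZVP//B3LYP-D3(BJ)/def2-SVP in the gas phase. Going from electronic energy to electronic energy with zero-point energy at B3LYP-D3(BJ)/def2-SVP in the gas phase lowers the barrier, counted from the reactant at its lowest located minimum, by 1.4 kcal/mol.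

Enthalpy comes next, with a 50.8 kcal/mol barrier in enthalpy above the reactant at its lowest located minimum at ωB97M-V/def2-TZVP//B3LYP-D3(BJ)/def2-SVP in the gas phase. Going from electronic energy to enthalpy at B3LYP-D3(BJ)/def2-SVP in the gas phase lowers the barrier, counted from the reactant at its lowest located minimum, by 1.7 kcal/mol.

Free energy brings a 51.6 kcal/mol barrier in free energy (harmonic, 1 atm) above the reactant at its lowest located minimum at ωB97M-V/def2-TZVP//B3LYP-D3(BJ)/def2-SVP in the gas phase. Going from electronic energy to free energy (harmonic, 1 atm) at B3LYP-D3(BJ)/def2-SVP in the gas phase moves the barrier, counted from the reactant at its lowest located minimum, by 0.9 kcal/mol: the two values count as about the same.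

The treatment of low modes after Grimme gives each vibration an entropy between that of a harmonic oscillator and that of a free rotor, closer to the rotor the softer the vibration, while zero-point energy and enthalpy stay harmonic. That treatment yields a 51.6 kcal/mol barrier in free energy (low modes after Grimme, 1 atm) above the reactant at its lowest located minimum at ωB97M-V/def2-TZVP//B3LYP-D3(BJ)/def2-SVP in the gas phase.

The other standard state gives a 51.6 kcal/mol barrier in free energy (harmonic, 1 M) above the reactant at its lowest located minimum at ωB97M-V/def2-TZVP//B3LYP-D3(BJ)/def2-SVP in the gas phase. Combined with the Grimme treatment, it gives a 51.6 kcal/mol barrier in free energy (low modes after Grimme, 1 M) above the reactant at its lowest located minimum at ωB97M-V/def2-TZVP//B3LYP-D3(BJ)/def2-SVP in the gas phase.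

From where is the barrier counted? The minimum at the reactant end of the path is a starting point of its own. From that zero comes a 52.3 kcal/mol barrier in electronic energy above the minimum at the reactant end of the path at ωB97M-V/def2-TZVP//B3LYP-D3(BJ)/def2-SVP in the gas phase.

The step leads to the product `[CH2:6]=[C:8]=[N:3][Si:2](C)(C)c1ccncc1`, in which silicon sits on nitrogen and C6 is a terminal methylene. The step has a reaction energy that comes to 9.0 kcal/mol in electronic energy between the reactant and the product, each at its lowest located minimum at ωB97M-V/def2-TZVP//B3LYP-D3(BJ)/def2-SVP in the gas phase. The blind forecast of -3.0 kcal/mol for the reaction energy in electronic energy between the reactant and the product, each at its lowest located minimum at ωB97M-V/def2-TZVP//B3LYP-D3(BJ)/def2-SVP in the gas phase proved 12.0 kcal/mol too low. The path has a reaction energy that comes to 8.9 kcal/mol in electronic energy between the minima at the two ends of the path at ωB97M-V/def2-TZVP//B3LYP-D3(BJ)/def2-SVP in the gas phase. A further figure is a reaction energy that comes to 7.2 kcal/mol in electronic energy between the minima at the two ends of the path at B3LYP-D3(BJ)/def2-SVP in the gas phase.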